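What could the forecaster see, and what not? It had the two reactants, `C=C=[N:2][C:3](C)=O` and `N[C:7]#[N:8]`, the product `C=C=[N:2]/[N:8]=[C:7](/N)[C:3](C)=O`, and the list of bonds that change. It had no number from any calculation.

What do the drawings alone settle? The cyano group of the second reactant ends up between C3 and N2. C7-C3 forms, N8-N2 forms, and C3-N2 breaks. The four reacting atoms N2, C3, C7 and N8 make a four-membered ring at the transition state, and the product side is one molecule.

How high did the forecaster think the barrier would be? The forecaster reasoned that making and breaking bonds within such a small ring should be costly. It reasoned that the orbitals could not all line up well and that the cyano group would have to bend strongly. The forecaster thought the substituents would ease this. It thought that C3-N2 should be weaker than an ordinary amide bond, and that N2 could take up negative charge on stretching. The forecaster mistakenly argued that the amino group should make C7 a nucleophile toward C3, whereas that donor makes N8 the nucleophilic end of the cyano group. It concluded that the barrier should be high but within reach.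

Where did it place the saddle point? The forecaster reasoned that breaking and forming should balance within a compact ring, so it expected a central transition state. It expected C3-N2 to be clearly stretched but still interacting. It expected N8-N2 to be partly formed, since the forecaster judged that bond the weakest link.

What has to be known to test the two lengths? The geometry of the saddle point, where the calculation gives 1.69 Å for C7-C3 and 2.04 Å for N8-N2 and 1.71 Å for C3-N2 at the transition state.

Lengths alone do not say how far a bond has changed, and for that a measure has to be fixed: charges are IAO charges and bond orders are Wiberg bond orders in the IAO basis, at B3LYP-D3(BJ)/def2-SVP on the data set's geometries. By that measure the calculation gives C7-C3 with a bond order of 0.64 at the transition state, N8-N2 with a bond order of 0.38 and C3-N2 with a bond order of 0.59. On each bond's share of its change: C7-C3 has made 70% of its change in bond order, N8-N2 has made 35% of its change in bond order, and C3-N2 has made 48% of its change in bond order. For the ring as a whole, on average the three forming and breaking bonds stand at 51% of their change in bond order.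

Before any energy, what is counted, and from where? Here energies are given in electronic energy at B3LYP-D3/TZVP in the gas phase, unless something else is named, and a barrier is counted from the separate reactants, each as the data set optimised it on its own. Bond orders and charges are ours, at B3LYP-D3(BJ)/def2-SVP on the geometries of the RGD1 data set; the energies are that set's own, at B3LYP-D3/TZVP; the set assigned the saddle point to this reaction with a trained classifier, and it reports no path followed from it at a DFT level.

How high is the climb? The calculation gives a barrier in electronic energy at B3LYP-D3/TZVP in the gas phase (above the separate reactants, each as the data set optimised it on its own) that comes to 61.1 kcal/mol. And what separates the two sides? The calculation gives a 9.6 kcal/mol reaction energy in electronic energy at B3LYP-D3/TZVP in the gas phase (between the molecules of the two sides, each as the data set optimised it on its own). For the back reaction it gives a reverse barrier in electronic energy at B3LYP-D3/TZVP in the gas phase (above the product as the data set optimised it on its own) that comes to 51.5 kcal/mol.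

Now the verdicts, item by item. On the barrier: the blind forecast of 38.0 kcal/mol for the barrier in electronic energy at B3LYP-D3/TZVP in the gas phase (above the separate reactants, each as the data set optimised it on its own) lies 23.1 kcal/mol under the calculated value. On the breaking bond: the blind forecast of 1.90 Å for C3-N2 at the transition state is 0.19 Å longer than the calculated value. On the nitrogen-nitrogen bond: the forecast of 1.75 Å for N8-N2 is 0.29 Å shorter than the calculated value. On the position of the saddle point: the blind forecast that the transition state would be central holds: this is a central transition state.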